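On seeing `c1cn(-c2ccc(cc2)C(F)(F)F)nc1[C@@H](C)[N:3]([C@@H](c1cc(Cl)ccc1)C)CCC[CH2:1][Br:8]>>Clc1cccc(c1)[C@H]([N+:3]1([C@@H](c2nn(cc2)-c2ccc(cc2)C(F)(F)F)C)CCC[CH2:1]1)C.[Br-:8]`, the forecaster reasoned that a neutral molecule would have to become a separated pair of charges. The step is a ring closure in which an amine displaces bromide from its own chain. Two bonds change: N3-C1 forms and C1-Br8 breaks. The product holds a five-membered ring, its nitrogen bears a formal positive charge, and bromide stands apart as an anion.

The forecaster reasoned that the barrier would be paid largely by the electrostatics of the separating ion pair. The tether should help, and the forecaster judged a five-membered closure to be the most favourable of such ring closures. The forecaster argued that the two branched substituents on nitrogen would oppose the attack. Each was expected to do so through the methyl group at its alpha carbon, and more so as the nitrogen turned quaternary. The forecaster reasoned that the electron-poor pyrazole and the chlorophenyl ring would slightly lower the nucleophilicity of the nitrogen. The large polarisable aromatic groups might partly offset this through induced dipoles, and the departing bromide might find weak contacts with nearby carbon-hydrogen bonds. The forecaster concluded that these effects would combine into one free energy barrier.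

For the transition state, C1-Br8 was expected to stretch well beyond its normal length because substantial ionisation would be needed. N3-C1 should be well formed but clearly longer than a finished ammonium bond, and the forecaster reasoned that the substituents on nitrogen would hold it slightly further out.

Behind both geometries and energies stands the neural network potential OrbMol v2. Throughout, barriers start from the path's first minimum, as gas-phase free energy (1 atm, 298 K, Grimme's treatment of low modes), except where stated. The step comes with a 6.6 kcal/mol reaction energy, between the path's two minima, the products lying together as an ion pair. The computation gives a 30.5 kcal/mol barrier. The blind forecast of 25.0 kcal/mol for the barrier turned out 5.5 kcal/mol too low. The path was traced from one starting conformer.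

Now the two changing bonds. GFN2-xTB yielded the bond orders, of Wiberg's kind. The computed values are an N3-C1 bond order of 0.33 at the transition state and a C1-Br8 bond order of 0.55. The new bond shows N3-C1 at 2.05 Å at the saddle point, beside N3-C1 at 1.53 Å at the product end of the path. The blind guess of 2.10 Å for N3-C1 in the transition structure was 0.05 Å too long. For the bond to bromine, the optimised structures have C1-Br8 of length 1.96 Å at the start of the path and C1-Br8 measuring 2.51 Å at the saddle point. The forecast of 2.60 Å for C1-Br8 lay 0.09 Å too long. The potential was fitted to ωB97M-V/def2-TZVPD. The reaction energy is uphill only because nothing solvates the ions in the gas phase: in a polar solvent such a ring closure runs downhill, to the ammonium salt.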